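The reaction `O=[c:5]1[o:8][c:2](-c2ccc(-c3c(F)c(F)c(F)c(F)c3F)s2)[n:3][s:7]1>>O=[C:5]=[O:8].Fc1c(F)c(F)c(-c2ccc([C:2]#[N+:3][S-:7])s2)c(F)c1F` has two bonds to break, C2-O8 and S7-C5. No bond forms between atoms that were apart in the reactant. C5-O8 rises to a double bond, and C2-N3 rises to a triple bond. All four changes belong to the same step.

What does the reactant look like as drawn? It holds a five-membered ring of C5, O8, C2, N3 and S7. C5 is a carbonyl carbon: it bears an exocyclic oxygen and is bonded to O8 and S7 in the ring. C2 stands between O8 and N3, and it carries the substituent, a thiophene ring attached through a carbon next to the thiophene sulfur. The other carbon next to that sulfur bears a pentafluorophenyl group. The labelled sulfur is S7 alone.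

What leaves the ring? Cutting C2-O8 and S7-C5 splits the ring into two fragments. One fragment holds C5, O8 and the exocyclic oxygen, and it is carbon dioxide. The other holds C2, N3 and S7 with the whole substituent.

What is that second fragment as drawn? It ends in a chain running from the thiophene carbon through C2 and N3 to S7, with S7 at the terminus. N3 stays bonded to S7, and C2 stays bonded to its thiophene carbon. The fragment has a positive formal charge on N3 and a negative one on S7, and it is neutral overall.

How much energy does this ring opening take?

Each number in a solvent rests on single points at the gas-phase geometries, in electronic energy at B3LYP-D3(BJ)/def2-SVP, and is set against the gas phase; the barrier is counted from the minimum at the reactant end of the path; up to 0.5 kcal/mol counts as about the same.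

For this fragmentation, the calculation gives a barrier of 34.2 kcal/mol in the gas phase.

With the conductor-like model, acetonitrile lowers the barrier by 0.8 kcal/mol; toluene lowers it by 0.4 kcal/mol: the second counts as about the same as in the gas phase.

With SMD, acetonitrile lowers the barrier by 0.8 kcal/mol; toluene lowers it by 0.6 kcal/mol.

For each solvent the two continuum models, the conductor-like one and SMD, give barriers within 0.5 kcal/mol of each other.

Charges are IAO charges.

The labelled atoms are C2, N3, C5, O8 and S7 as drawn in the reactant; at them C2-O8 and S7-C5 break, C5-O8 rises to a double bond and C2-N3 rises to a triple bond.

At the transition state the labelled atoms bear 0.21 e less charge, signs aside, than at the reactant end of the path.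

In every 100 steps computed alike whose labelled atoms bear over 0.10 e less charge, signs aside, at the transition state, acetonitrile in the conductor-like model lowers the barrier in 31, raises it in 34 and leaves it about the same in 35: this step belongs to the 31 with the lower barrier; in SMD acetonitrile lowers this step's barrier. This step's gas-phase barrier is better taken from ωB97M-V/def2-TZVP, which on the same geometries gives 42.8 kcal/mol.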